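`CCC[C:9]#[N+:3][S-:6].[CH2:8]=[CH2:1]`

The question is how the group on C9 of a nitrile sulfide alters the barrier of its addition to ethylene, and what else changes along with that group.

C9 bears the group that varies, N3 stands next to C9, and S6 closes the chain and bears no group at all. As drawn, N3 carries a positive charge and S6 a negative one. The partner's two ends, C8 and C1, bear only hydrogen. The reaction of the propyl member, `CCC[C:9]#[N+:3][S-:6].[CH2:8]=[CH2:1]>>CCC[C:9]1=[N:3][S:6][CH2:1][CH2:8]1`, stands for all four. C9-C8 and S6-C1 are the new bonds, and C8-C1 drops to a single bond. C9-N3 is drawn triple in the reactant and double in the product. The drawn product, `CCCC1=NSCC1`, is a five-membered ring.

The members fall into two pairs. In `CCC[C:9]#[N+:3][S-:6]` and `COC(=O)C[C:9]#[N+:3][S-:6]`, C9 is joined to a saturated carbon. The (methoxycarbonyl)methyl group places one methylene between C9 and the ester group. In `[S-:6][N+:3]#[C:9]c1ccc(Cl)cc1` and `Fc1ccccc1[C:9]#[N+:3][S-:6]`, C9 is joined to a benzene ring. The 4-chlorophenyl group has its chlorine on the ring carbon opposite the one bonded to C9, and the 2-fluorophenyl group has its fluorine on the ring carbon next to that one.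

The forecaster reasoned that the ranking would turn on how each group changes the dipole itself. The forecaster expected the lowest barrier from the propyl group for want of any conjugation to lose. The forecaster reasoned that the ester would pull electron density from C9 and would put its member a little above propyl. The forecaster argued that the 4-chlorophenyl and 2-fluorophenyl groups would conjugate with the dipole and stabilize the linear reactant. Bending at C9 should cost part of that stabilization, and both of these members should lie above the other two. The forecaster judged that fluorine beside the attachment carbon would pull harder on C9 than the remote chlorine, and it expected that the 2-fluorophenyl member would have the highest barrier.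

To put numbers on this, energies are given in electronic energy at ωB97M-V/def2-TZVP//B3LYP-D3(BJ)/def2-SVP in the gas phase, unless something else is named, and a barrier is counted from the separated molecules. As for the ranking, the blind forecast that the barriers would rise in the order the propyl member, the (methoxycarbonyl)methyl member, the 4-chlorophenyl member and the 2-fluorophenyl member stays open: the calculation does not settle it: in rising order of the barrier in electronic energy above the separated molecules at ωB97M-V/def2-TZVP//B3LYP-D3(BJ)/def2-SVP in the gas phase: the (methoxycarbonyl)methyl member, 7.9 kcal/mol, and the 4-chlorophenyl member, 7.9 kcal/mol, and the 2-fluorophenyl member, 8.1 kcal/mol, and the propyl member, 8.5 kcal/mol, about the same. The series spans a range of 0.6 kcal/mol between the lowest and the highest value of the barrier in electronic energy above the separated molecules at ωB97M-V/def2-TZVP//B3LYP-D3(BJ)/def2-SVP in the gas phase in the series.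

Which other quantity changes from member to member? Start with the reaction energy. In rising order of the reaction energy in electronic energy between the separate, relaxed molecules of the two sides at ωB97M-V/def2-TZVP//B3LYP-D3(BJ)/def2-SVP in the gas phase: the (methoxycarbonyl)methyl member, -56.0 kcal/mol; the 4-chlorophenyl member, -53.9 kcal/mol, and the 2-fluorophenyl member, -53.8 kcal/mol, about the same; the propyl member, -51.2 kcal/mol.

Now the bonds at the transition state, where bond orders are Wiberg bond orders in the IAO basis, at B3LYP-D3(BJ)/def2-SVP. The transition state is early in all four members. The two forming bonds have made 27% of their change in bond order on average at the transition state of the propyl member, and the two forming bonds have made 27% of their change in bond order on average at the transition state of the 4-chlorophenyl member. Likewise, the two forming bonds have made 28% of their change in bond order on average at the transition state of the 2-fluorophenyl member, and the two forming bonds have made 26% of their change in bond order on average at the transition state of the (methoxycarbonyl)methyl member.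

How evenly do the two new bonds change? The calculation arrives at a synchronicity of 0.97 at the transition state of the propyl member and a synchronicity of 0.97 at the transition state of the 4-chlorophenyl member. Next come a synchronicity of 0.97 at the transition state of the 2-fluorophenyl member and a synchronicity of 0.97 at the transition state of the (methoxycarbonyl)methyl member.

Taking the two new bonds singly, C9-C8 and S6-C1 are about equally far along at the transition state of the propyl member, and at the transition state of the (methoxycarbonyl)methyl member, C9-C8 and S6-C1 are about equally far along. For the two members with a benzene ring on C9, C9-C8 has made 27% of its change in bond order at the transition state of the 4-chlorophenyl member, and S6-C1 has made 26% of its change in bond order. Finally, C9-C8 has made 29% of its change in bond order at the transition state of the 2-fluorophenyl member, and S6-C1 has made 27% of its change in bond order.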